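`CC(C)(c1ccc(Cl)cc1)[S@H+:4][SiH2-:3]`

Read the reactant as drawn. S4 bears three groups: a carbon carrying two methyl groups and a chlorine-substituted benzene ring, the hydrogen H4, and Si3. Si3 carries two hydrogens of its own, in addition to its link to S4. S4 has a formal positive charge and Si3 a formal negative one. The reaction as drawn is `CC(C)(c1ccc(Cl)cc1)[S@H+:4][SiH2-:3]>>CC(C)(c1ccc(Cl)cc1)[S:4][SiH3:3]`.

As drawn, from left to right, this step is a shift of a hydrogen from sulfur to silicon in the Lewis adduct of a silylene with a single thiol molecule, the second half of the insertion into the S-H bond, computed in the gas phase.

Which bonds have to change? Si3-H4 forms and S4-H4 breaks, in the same step, and the product has no formal charges. The Si3-S4 link is drawn single on both sides. The path begins with an S4-H4 distance of 1.36 Å at the reactant end of the path and ends with an Si3-H4 distance of 1.49 Å at the product end of the path.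

What lengths does H4 have to its two neighbours at the saddle point? The optimised structure has 1.64 Å for Si3-H4 and 1.63 Å for S4-H4 at the transition state.

How far has each bond come there? Here by bond order is meant the Wiberg bond order in the IAO basis, by charge the IAO charge, at B3LYP-D3(BJ)/def2-SVP. The saddle point has an Si3-H4 bond order of 0.55 at the transition state and an S4-H4 bond order of 0.42. At the transition state, Si3-H4 and S4-H4 are about equally far along, with a synchronicity of 0.99 at the transition state.

And the link between the two heavy atoms? It stands at an Si3-S4 bond order of 0.77 at the transition state.

Does H4 cross as a proton, as a hydride, or as something between the two? The calculation assigns 0.09 e on H4 at the reactant end of the path and 0.05 e on H4 at the transition state.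

What becomes of the two heavy atoms meanwhile? At the start of the path the calculation has -0.07 e on Si3 at the reactant end of the path and 0.18 e on S4. At the saddle point it has 0.18 e on Si3 at the transition state and -0.07 e on S4.

Where does this structure lie between the two ends? The saddle point is central, and the path has a single stage.

How high is the climb? Here unless something else is named, barriers are counted from the reactant at its lowest located minimum and given in free energy (harmonic, 1 M), in the gas phase, at ωB97M-V/def2-TZVP//B3LYP-D3(BJ)/def2-SVP. The climb comes out as an 18.5 kcal/mol barrier at ωB97M-V/def2-TZVP//B3LYP-D3(BJ)/def2-SVP in the gas phase, in free energy (harmonic, 1 M), above the reactant at its lowest located minimum.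

Where does the step end? Its end point comes with a reaction energy of -43.7 kcal/mol at ωB97M-V/def2-TZVP//B3LYP-D3(BJ)/def2-SVP in the gas phase, in free energy (harmonic, 1 M), between the reactant and the product, each at its lowest located minimum.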